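How high is the barrier of this step, and what does its height depend on? In `CS(=O)(=O)n1[cH:8][cH:1][cH:6][cH:5]1` the ring nitrogen carries a methylsulfonyl group, and C5 and C8 are the two ring carbons bonded to that nitrogen. In `FC(F)[CH:7]=[O:3]` the difluoromethyl group sits on the carbonyl carbon C7, which is double-bonded to O3. The step as drawn is `CS(=O)(=O)n1[cH:8][cH:1][cH:6][cH:5]1.FC(F)[CH:7]=[O:3]>>CS(=O)(=O)N1[C@H:8]2[CH:1]=[CH:6][C@@H:5]1[O:3][C@@H:7]2C(F)F`. As drawn, from left to right, this step is a hetero-Diels-Alder reaction of a diene with a heterodienophile. Two bonds form, C8-C7 and C5-O3. C7-O3 drops to a single bond, as do C8-C1 and C6-C5, and C1-C6 rises to a double bond. The transition state is endo, and its reacting atoms form a ring of six.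

The forecaster reasoned that the ring must give up its aromatic stabilisation at a price. The forecaster thought that the sulfonyl group would make the ring more diene-like and that the two fluorine atoms would make C7 very electrophilic. The forecaster concluded that the barrier would come from the balance of that price against this activation. The forecaster expected a reaction running downhill in electronic energy, since two sigma bonds would replace two pi bonds at the cost of the ring's stabilisation.

What follows is electronic energy at ωB97M-V/def2-TZVP on geometries from B3LYP-D3(BJ)/def2-SVP in the gas phase, with each barrier counted from the separated molecules, wherever nothing else is named. Beginning with the bare electronic energy, the calculation arrives at a 19.2 kcal/mol barrier in electronic energy above the separated molecules at ωB97M-V/def2-TZVP//B3LYP-D3(BJ)/def2-SVP in the gas phase. The blind forecast of 28.0 kcal/mol for the barrier in electronic energy above the separated molecules at ωB97M-V/def2-TZVP//B3LYP-D3(BJ)/def2-SVP in the gas phase lies 8.8 kcal/mol over the calculated value.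

The next question is the kind of energy. Zero-point energy brings a 21.5 kcal/mol barrier in electronic energy with zero-point energy above the separated molecules at ωB97M-V/def2-TZVP//B3LYP-D3(BJ)/def2-SVP in the gas phase. The enthalpy of activation is the heat content of the transition state minus that of the starting molecules, with vibrational and thermal energy included. For this step that quantity appears as a 20.4 kcal/mol barrier in enthalpy above the separated molecules at ωB97M-V/def2-TZVP//B3LYP-D3(BJ)/def2-SVP in the gas phase. The free energy comes out as a 36.0 kcal/mol barrier in free energy (harmonic, 1 atm) above the separated molecules at ωB97M-V/def2-TZVP//B3LYP-D3(BJ)/def2-SVP in the gas phase. Treating the low modes after Grimme gives a 36.1 kcal/mol barrier in free energy (low modes after Grimme, 1 atm) above the separated molecules at ωB97M-V/def2-TZVP//B3LYP-D3(BJ)/def2-SVP in the gas phase. Changing the standard state gives a 34.1 kcal/mol barrier in free energy (harmonic, 1 M) above the separated molecules at ωB97M-V/def2-TZVP//B3LYP-D3(BJ)/def2-SVP in the gas phase. With that standard state and the Grimme treatment, the calculation has a 34.2 kcal/mol barrier in free energy (low modes after Grimme, 1 M) above the separated molecules at ωB97M-V/def2-TZVP//B3LYP-D3(BJ)/def2-SVP in the gas phase.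

The remaining question is the starting point of the count. The other zero is the complex of the two partners, and from it the climb comes to a 24.7 kcal/mol barrier in electronic energy above the complex of the two partners at ωB97M-V/def2-TZVP//B3LYP-D3(BJ)/def2-SVP in the gas phase. From that same zero the free energy shows a 29.0 kcal/mol barrier in free energy (harmonic, 1 atm) above the complex of the two partners at ωB97M-V/def2-TZVP//B3LYP-D3(BJ)/def2-SVP in the gas phase. Counted from the complex of the two partners the barrier in electronic energy at B3LYP-D3(BJ)/def2-SVP in the gas phase is 9.4 kcal/mol higher than counted from the separated molecules. Keep basis-set superposition in mind: with a double-zeta basis, partners that sit close use each other's basis functions, so the complex and the saddle point both come out a few kcal/mol too low relative to the separated molecules.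

The answer ends at the product. The path has a reaction energy of 8.2 kcal/mol in electronic energy between the minima at the two ends of the path at ωB97M-V/def2-TZVP//B3LYP-D3(BJ)/def2-SVP in the gas phase. It also has a reaction energy of 15.0 kcal/mol in electronic energy between the minima at the two ends of the path at B3LYP-D3(BJ)/def2-SVP in the gas phase. The step carries a reaction energy of 1.6 kcal/mol in electronic energy between the separate, relaxed molecules of the two sides at ωB97M-V/def2-TZVP//B3LYP-D3(BJ)/def2-SVP in the gas phase. The blind forecast of -6.0 kcal/mol for the reaction energy in electronic energy between the separate, relaxed molecules of the two sides at ωB97M-V/def2-TZVP//B3LYP-D3(BJ)/def2-SVP in the gas phase lies 7.6 kcal/mol under the calculated value.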